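`C[N:8]1[C:9](=[O:1])[C:10](=[O:6])[CH:2]=[C:7]1C1CC1`

A: N8 carries a methyl group, and its ring neighbour C7 carries a cyclopropyl group. C9 and C10 are adjacent carbonyl carbons, with O1 on C9 and O6 on C10. C2 bears one hydrogen and stands between C10 and C7. The ring of the reactant has five atoms.

B: What is the step as drawn?

A: The whole step is `C[N:8]1[C:9](=[O:1])[C:10](=[O:6])[CH:2]=[C:7]1C1CC1>>C/[N:8]=[C:7](\C1CC1)[CH:2]=[C:10]=[O:6].[C-:9]#[O+:1]`.

The step drawn here, read from left to right, is a loss of carbon monoxide from a pyrrole-2,3-dione to an imidoylketene.

B: Which bonds change?

A: N8-C9 and C9-C10 break, so C9 leaves with O1 as carbon monoxide. N8-C7 rises to a double bond, C10-C2 rises to a double bond, C9-O1 rises to a triple bond, and C2-C7 drops to a single bond.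

B: What would one expect from the structures alone?

A: The forecaster reasoned that two sigma bonds would be lost, and that only a pi bond in carbon monoxide and a cumulated ketene would replace them. The forecaster judged a ketene to be poor compensation for a lost ring bond. The forecaster thought that the methyl and cyclopropyl groups would help the open chain. The forecaster expected the electronic reaction energy to be uphill. The forecaster reasoned that both bonds would have to stretch before the cyclic transition state could be reached, and that this stretching would govern the barrier.

B: How high is the climb?

A: One convention first: barriers are counted from the reactant at its lowest located minimum; unless something else is named they are given in electronic energy, in the gas phase, at ωB97M-V/def2-TZVP//B3LYP-D3(BJ)/def2-SVP. The calculation gives a 43.7 kcal/mol barrier in electronic energy above the reactant at its lowest located minimum at ωB97M-V/def2-TZVP//B3LYP-D3(BJ)/def2-SVP in the gas phase.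

The blind forecast of 40.0 kcal/mol for the barrier in electronic energy above the reactant at its lowest located minimum at ωB97M-V/def2-TZVP//B3LYP-D3(BJ)/def2-SVP in the gas phase lies 3.7 kcal/mol under the calculated value.

B: Now the other kinds of energy.

A: Zero-point energy is the vibrational energy that every molecule retains in its lowest vibrational state. Including it, the computed figure is a 40.1 kcal/mol barrier in electronic energy with zero-point energy above the reactant at its lowest located minimum at ωB97M-V/def2-TZVP//B3LYP-D3(BJ)/def2-SVP in the gas phase.

B: And enthalpy?

A: For enthalpy there is a 41.0 kcal/mol barrier in enthalpy above the reactant at its lowest located minimum at ωB97M-V/def2-TZVP//B3LYP-D3(BJ)/def2-SVP in the gas phase.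

B: Free energy?

A: Here the calculation arrives at a 39.7 kcal/mol barrier in free energy (harmonic, 1 atm) above the reactant at its lowest located minimum at ωB97M-V/def2-TZVP//B3LYP-D3(BJ)/def2-SVP in the gas phase. Going from electronic energy to free energy (harmonic, 1 atm) at B3LYP-D3(BJ)/def2-SVP in the gas phase lowers the barrier, counted from the reactant at its lowest located minimum, by 4.0 kcal/mol.

B: What of the low modes?

A: Their treatment leaves a 39.5 kcal/mol barrier in free energy (low modes after Grimme, 1 atm) above the reactant at its lowest located minimum at ωB97M-V/def2-TZVP//B3LYP-D3(BJ)/def2-SVP in the gas phase.

B: And the standard state?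

A: For the other standard state, the harmonic treatment shows a 39.7 kcal/mol barrier in free energy (harmonic, 1 M) above the reactant at its lowest located minimum at ωB97M-V/def2-TZVP//B3LYP-D3(BJ)/def2-SVP in the gas phase. The low-mode treatment shows a 39.5 kcal/mol barrier in free energy (low modes after Grimme, 1 M) above the reactant at its lowest located minimum at ωB97M-V/def2-TZVP//B3LYP-D3(BJ)/def2-SVP in the gas phase.

B: Where does the count start?

A: So far it has started from the reactant at its lowest located minimum. The minimum at the reactant end of the path is a starting point of its own, and from there the calculation has a 43.7 kcal/mol barrier in electronic energy above the minimum at the reactant end of the path at ωB97M-V/def2-TZVP//B3LYP-D3(BJ)/def2-SVP in the gas phase.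

B: Where does the step lead?

A: The two ends of the path show a reaction energy of 30.4 kcal/mol in electronic energy between the minima at the two ends of the path at ωB97M-V/def2-TZVP//B3LYP-D3(BJ)/def2-SVP in the gas phase. The same ends also show a reaction energy of 39.1 kcal/mol in electronic energy between the minima at the two ends of the path at B3LYP-D3(BJ)/def2-SVP in the gas phase. The separated products show a reaction energy of 32.3 kcal/mol in electronic energy between the separate, relaxed molecules of the two sides at ωB97M-V/def2-TZVP//B3LYP-D3(BJ)/def2-SVP in the gas phase.

The blind forecast of 10.0 kcal/mol for the reaction energy in electronic energy between the separate, relaxed molecules of the two sides at ωB97M-V/def2-TZVP//B3LYP-D3(BJ)/def2-SVP in the gas phase lies 22.3 kcal/mol under the calculated value.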